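Seeing `CC(C)(C)[N+:5](=[CH2:4])[O-:3].CS[C:1]#[C:8]C>>CS[C:1]1=[C:8](C)[O:3][N:5](C(C)(C)C)[CH2:4]1`, the forecaster reasoned that the methylthio group on C1 would feed lone-pair density into the triple bond. The step drawn here, read from left to right, is a 1,3-dipolar cycloaddition of a nitrone to an alkyne. Partner A is `[CH2:4]=[N+:5]([O-:3])C(C)(C)C`, which bears O3, C4 and N5, and partner B is `C[C:8]#[C:1]SC`, which bears C1 and C8. Read from the drawing, C4-C1 and O3-C8 are the two bonds that form, and they close a five-membered ring that also holds N5. C4-N5 drops to a single bond, and the triple bond C1-C8 becomes a double bond.

What must one know about each end of the new bonds? The forecaster argued that C1 should accept density more readily than C8. It mistook the unsubstituted C4 for the most nucleophilic end of the dipole, which in a nitrone is the oxygen. On that mistaken premise, the forecaster expected O3 to be less nucleophilic once C4 had begun to bond. The forecaster thought the methyl group on C8 would stand slightly in the way of O3. The carbon-carbon distance at the saddle point should therefore be shorter than the carbon-oxygen distance.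

And what must the approach cost? The forecaster thought that an alkyne would be less polarisable than an alkene and that losing its linearity would take energy. It judged the sulfur-bearing alkyne and the nitrone to be a poorly matched pair. The forecaster reasoned that the tert-butyl group would add a further cost. From these costs it inferred a barrier counted from the complex of the two partners. It pictured both new bonds still long and the triple bond only modestly bent at the saddle point, and it concluded that the transition state would be central.

Is there a true saddle point between the two ends at all? The optimised structure has a single imaginary frequency of 367i cm-1. What moves in that mode? C4-C1 makes up 62% of the stretching of the two forming bonds in the imaginary mode, and O3-C8 makes up 38% of the stretching of the two forming bonds in the imaginary mode.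

How long are the two new contacts? The calculation has C4-C1 at 2.20 Å at the transition state. The forecast of 2.20 Å for C4-C1 came out exactly right, which counts as a hit. The second contact comes with O3-C8 at 2.10 Å. The forecast of 2.38 Å for O3-C8 came out 0.28 Å too long. For comparison, the finished ring has C4-C1 at 1.51 Å at the product end of the path and O3-C8 at 1.36 Å.

A distance alone leaves open how much bonding there is, and that has to be asked next. By bond order is meant the Wiberg bond order in the IAO basis, by charge the IAO charge, at B3LYP-D3(BJ)/def2-SVP. The saddle point carries C4-C1 with a bond order of 0.33 at the transition state and O3-C8 with a bond order of 0.31. The bonds of the old framework stand with C4-N5 with a bond order of 1.42, C1-C8 with a bond order of 2.34 and N5-O3 with a bond order of 1.22. C4-C1 stands at 33% of its change in bond order, and O3-C8 stands at 29% of its change in bond order. The two forming bonds have made 31% of their change in bond order on average, with a synchronicity of 0.93 at the transition state. Along the path the bonds change in one stage. The blind forecast that the transition state would be central does not hold: the saddle point is early.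

Which way does charge travel between the partners? Partner A has given up 0.05 e of charge at the transition state, and partner B has taken up 0.05 e of charge at the transition state. On the frontier orbitals, the gap from the HOMO of partner B to the LUMO of partner A at B3LYP-D3(BJ)/def2-SVP, 5.2 eV, is smaller than the gap from the HOMO of partner A to the LUMO of partner B at B3LYP-D3(BJ)/def2-SVP, 6.2 eV.

That leaves the energy, and a convention has to be fixed before any figure means something: unless the sentence names something else, read every energy as electronic energy at ωB97M-V/def2-TZVP on geometries from B3LYP-D3(BJ)/def2-SVP in the gas phase and every barrier as measured from the complex of the two partners. What does each partner pay for its new shape? The calculation asks 10.8 kcal/mol of electronic energy to distort partner A into its transition-state shape at B3LYP-D3(BJ)/def2-SVP in the gas phase. Partner B needs 11.2 kcal/mol of electronic energy to distort partner B into its transition-state shape at B3LYP-D3(BJ)/def2-SVP in the gas phase. Against these costs stands an electronic interaction energy of -16.3 kcal/mol between the two distorted partners at the transition state at B3LYP-D3(BJ)/def2-SVP in the gas phase. Over the whole step the ring closure shows a reaction energy that comes to -45.2 kcal/mol between the minima at the two ends of the path, in electronic energy at ωB97M-V/def2-TZVP//B3LYP-D3(BJ)/def2-SVP in the gas phase. How high, then, is the climb, and how much does the answer hang on the method? On the geometries optimised at B3LYP-D3(BJ)/def2-SVP, the saddle point's and those of the minima on both sides, the barrier in electronic energy above the complex of the two partners in the gas phase comes to 15.3 kcal/mol at B3LYP-D3(BJ)/def2-SVP, 14.2 kcal/mol at B3LYP-D3(BJ)/6-31G(d), 18.2 kcal/mol at M06-2X/def2-TZVP, 18.9 kcal/mol at ωB97X-D/6-311+G(d,p) and 17.2 kcal/mol at ωB97M-V/def2-TZVP. The blind forecast of 21.0 kcal/mol for the barrier in electronic energy above the complex of the two partners at ωB97M-V/def2-TZVP//B3LYP-D3(BJ)/def2-SVP in the gas phase came out 3.8 kcal/mol too high.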